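`C1CC1[C@:5]([CH:4]=[O:2])([O-:6])[CH:9]1CC1`

C9-C4 has to form and C5-C9 has to break, and the drawing is the place to test that claim: `C1CC1[C@:5]([CH:4]=[O:2])([O-:6])[CH:9]1CC1>>C1CC1[C:5]([C@@H:4]([O-:2])[CH:9]1CC1)=[O:6]`. On the left, C5 holds four groups: O6, which carries the negative charge, the aldehyde carbon C4, and two cyclopropyl rings, one of them attached through its ring carbon C9. On the right, C5 holds O6 by a double bond, C4 and the remaining cyclopropyl ring, while C4 holds O2, one hydrogen, C5 and the ring of C9. Check the charge as well: one negative charge stands on O6 in the reactant and one on O2 in the product. C4 carries its one hydrogen on both sides, and C5 carries none. Both cyclopropyl rings stay three-membered in the two drawings. As drawn, O6-C5 rises to a double bond, and C4-O2 drops to a single bond.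

The step drawn here, read from left to right, is an alpha-ketol rearrangement of an alkoxide, a carbon group passing from the carbinol carbon to the carbonyl carbon.

The drawing gives the ends of the step; the way between them takes a calculation. The terms come ahead of any number: what follows is electronic energy at B3LYP-D3(BJ)/ma-def2-SVP (with p functions on hydrogen) in a conductor-like polarizable continuum model of water wherever nothing else is named, with each barrier counted from the minimum at the reactant end of the path; the geometries were optimised in that medium too. Likewise, the charges are IAO charges and the bond orders are of Wiberg's kind, in the IAO basis.

The atom to watch is C9, bonded to C5 on the left and to C4 on the right. Where does C9 stand between C5 and C4 on the way? 25% into the stretch of the path in which the bonds change, the electronic energy at B3LYP-D3(BJ)/ma-def2-SVP (with p functions on hydrogen) in a conductor-like polarizable continuum model of water stands at 12.7 kcal/mol above the minimum at the reactant end of the path; C9-C4 is 2.18 Å long (bond order 0.15), C5-C9 is 1.79 Å long (0.68).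

How high is the pass that C9 has to cross? The climb comes out as a barrier of 17.9 kcal/mol at B3LYP-D3(BJ)/ma-def2-SVP (with p functions on hydrogen) in a conductor-like polarizable continuum model of water, in electronic energy, above the minimum at the reactant end of the path. Beside it stands a barrier of 20.6 kcal/mol at ωB97M-V/def2-TZVP//B3LYP-D3(BJ)/ma-def2-SVP (with p functions on hydrogen) in a conductor-like polarizable continuum model of water, in electronic energy, above the minimum at the reactant end of the path.

Where on the path does the transition state lie? 46% of the stretch of the path in which the bonds change lies before the transition state. Early or late is judged here by the bond orders: on average the two forming and breaking bonds have come 48% of their way at the transition state (early under 40%, late over 60%), which makes it central; the place on the way, in per cent of the stretch, is a second measure.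

Do C9-C4 and C5-C9 change together, or one after the other? Along the path C9-C4 lags behind C5-C9. How far along does each bond reach its midpoint? C5-C9 is half changed at 40% of the stretch of the path in which the bonds change, and C9-C4 is half changed at 57% of that stretch. Along the path the bonds change in one stage.

Back to C9: what remains of its link to C5, and how firm is its link to C4? 99% into the stretch of the path in which the bonds change, the electronic energy at B3LYP-D3(BJ)/ma-def2-SVP (with p functions on hydrogen) in a conductor-like polarizable continuum model of water stands at 0.0 kcal/mol above the minimum at the reactant end of the path; C9-C4 is 1.59 Å long (bond order 0.89), C5-C9 is 2.33 Å long (0.04). From the point at 99% of that stretch the energy has 6.7 kcal/mol yet to fall to the minimum at the product end of the path. The calculation gives a reaction energy of -6.7 kcal/mol at B3LYP-D3(BJ)/ma-def2-SVP (with p functions on hydrogen) in a conductor-like polarizable continuum model of water, in electronic energy, between the minima at the two ends of the path.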